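I start with what both reactions share. The diene is the same in each, `CC1=CCC=C1`, and its partner is an aldehyde in each. I write one of them out: `C[C:3]1=[CH:5]C[CH:4]=[CH:9]1.FC(F)C[CH:1]=[O:6]>>C[C:3]1=[CH:9][C@H:4]2C[C@@H:5]1[C@H:1](CC(F)F)[O:6]2`. Now I read the labels. C5 and C4 are the two ends of the diene, and C3 carries the methyl group. C1 and O6 are the carbonyl pair of the aldehyde. Two bonds form: C5-C1 and C4-O6. C3-C9 rises to a double bond. C1-O6, C3-C5 and C4-C9 each drop to a single bond.

Now the one change. That aldehyde is `[O:6]=[CH:1]CC(F)F`, and the other reaction has `[O:6]=[CH:1]CF`. C1 carries a methylene carbon in both. That carbon holds the fluoro group in one member and the difluoromethyl group in the other. The change therefore sits on the atom next to C1, and C1 gains a bond.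

Three questions are open. What happens to the barrier? Which new bond has come further in each member? Where does the step end?

I need an energy now. The setting, unless another is named: electronic energy, ωB97M-V/def2-TZVP//B3LYP-D3(BJ)/def2-SVP, the gas phase, with a barrier measured from the separated molecules. Each member's transition state is the exo one; the endo paths are not compared here. In the calculation, from the fluoro member to the difluoromethyl member the barrier in electronic energy above the separated molecules at ωB97M-V/def2-TZVP//B3LYP-D3(BJ)/def2-SVP in the gas phase goes up by 1.3 kcal/mol, from 16.3 kcal/mol to 17.6 kcal/mol.

Now the transition states. C1 is the reacting atom beside the change. I ask about C5-C1, then C4-O6. One definition comes in here: the bond orders are of Wiberg's kind, in the IAO basis, at B3LYP-D3(BJ)/def2-SVP. I take the members one at a time. At the transition state of the difluoromethyl member, C5-C1 is further along than C4-O6. Same question for the other aldehyde: C5-C1 is further along than C4-O6 at the transition state of the fluoro member.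

What about the distances themselves, and how evenly the bonds change? I set the two side by side. In the computed structures, the two members are about the same in the C5-C1 distance, the C4-O6 distance, the mean share of their change in bond order that the two forming bonds have made and the synchronicity, all at the transition state. And where does the saddle point stand along the path? Here the calculation is plain: the transition state is central in both members.

I turn to the far end of the step. By the calculation, the reaction energy in electronic energy between the separate, relaxed molecules of the two sides at ωB97M-V/def2-TZVP//B3LYP-D3(BJ)/def2-SVP in the gas phase for the fluoro member, -15.1 kcal/mol, and that for the difluoromethyl member, -15.2 kcal/mol, are about the same.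

One check remains: the barriers from the method that made the geometries. The calculation finds that the barrier in electronic energy above the separated molecules at B3LYP-D3(BJ)/def2-SVP in the gas phase for the fluoro member, 12.0 kcal/mol, is lower than that for the difluoromethyl member, 14.3 kcal/mol.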